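The question is which bonds change, and between which atoms, when the two molecules of `Clc1ccc([C:7]#[N+:6][S-:1])cc1.CC[C:3]#[CH:9]>>CC[c:3]1[c:7](-c2ccc(Cl)cc2)[n:6][s:1][cH:9]1` combine. The step drawn here, read from left to right, is a 1,3-dipolar cycloaddition of a nitrile sulfide to an alkyne. Two bonds have to be made, C7-C3 and S1-C9. Two bonds lose order, C7-N6 and C3-C9, each of them a triple bond as drawn on the left, and none has to be broken outright.

The nitrile sulfide is a chain of three atoms, C7, N6 and S1. C7 carries a phenyl ring with chlorine in the para position and is joined by the triple bond to N6. N6 carries the formal positive charge and a single bond to S1, and S1 carries the formal negative charge. C7 and S1 are the two ends of this chain, and each of them takes up one new bond. N6, in the middle, gains no new partner.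

The alkyne is a terminal one. C9 carries a hydrogen, C3 carries an ethyl group, and the triple bond C3-C9 joins them. The labels give the pairing as drawn: C7 bonds to C3, the alkyne carbon with the ethyl group, and S1 bonds to C9, the alkyne carbon with the hydrogen. The chlorophenyl ring and the ethyl group take part in none of these bond changes; they are the substituents at C7 and C3.

What is new in the product is a five-membered isothiazole ring, closed by C7-C3 and S1-C9 from the three atoms of the nitrile sulfide and the two of the alkyne. In it C7 bears the chlorophenyl group, C3 the ethyl group and C9 its hydrogen, while the sulfur and the nitrogen bear no substituent. The product is drawn neutral at every atom.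

B3LYP-D3(BJ)/def2-SVP for energies, geometries and harmonic frequencies alike, ideal gases at 298.15 K and 1 atm each; in this class two molecules meet at the saddle point, and barriers count from the separated molecules. A Gibbs free energy of activation adds to the electronic barrier the changes in zero-point energy, thermal enthalpy and, times minus the temperature, entropy. The barrier goes from 8.9 kcal/mol in electronic energy to 21.0 kcal/mol in free energy: by +12.1 kcal/mol. The entropy term alone comes to +11.8 kcal/mol: at the saddle point two molecules move as one unit, and free motion has turned into vibration. Over 337 counted reactions of the class: a median of +12.0 kcal/mol, +10.6 kcal/mol to +13.8 kcal/mol for four in five; here it lies inside that range. Adding 12.0 kcal/mol to the electronic barrier of each of these reactions gave the one in free energy to within 1.8 kcal/mol in at least four cases in five: the margin to keep. For this reaction the sum is 20.9 kcal/mol, the computed barrier 21.0 kcal/mol: a gap of 0.1 kcal/mol, inside the margin.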